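How high is the barrier of the step `C[C:2]1=[CH:1][S:9][C@H:6]1c1ccc([N+](=O)[O-])cc1>>C/[C:2]([CH:1]=[S:9])=[CH:6]\c1ccc([N+](=O)[O-])cc1`, and how far does that number differ from one level of theory to another?

The one bond that has to break is S9-C6, and no bond forms between atoms that were unconnected. In the same step S9-C1 rises to a double bond, C2-C6 rises to a double bond and C1-C2 drops to a single bond. The reactant carries a ring of four atoms, C2, C1, S9 and C6, with the methyl group on C2 and the nitrophenyl group on C6. The product is an open chain, with S9 doubly bonded to C1 and C6 doubly bonded to C2. As drawn, from left to right, this step is a four-electron ring opening of a 2H-thiete.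

The saddle point and the minima on both sides were optimised at B3LYP-D3(BJ)/def2-SVP; each other level is a single-point energy on those same geometries. Two questions are open. What does going from the level of the geometry to each other level do to the barrier, and how high does the barrier then stand? What becomes of the reaction energy?

What follows is electronic energy at B3LYP-D3(BJ)/def2-SVP in the gas phase, with each barrier counted from the reactant at its lowest located minimum, wherever nothing else is named. The other levels come in the order of their names, one functional after the other and one basis set after the other. For the first of them, from B3LYP-D3(BJ)/def2-SVP to B3LYP/6-31G(d)//B3LYP-D3(BJ)/def2-SVP the barrier, counted from the reactant at its lowest located minimum, falls by 1.6 kcal/mol; both barriers are in electronic energy in the gas phase. The second keeps that functional and changes the basis set, and from B3LYP-D3(BJ)/def2-SVP to B3LYP/def2-SVP//B3LYP-D3(BJ)/def2-SVP the barrier, counted from the reactant at its lowest located minimum, moves by 0.5 kcal/mol: the two values count as about the same; both barriers are in electronic energy in the gas phase. With the third the functional changes, and from B3LYP-D3(BJ)/def2-SVP to PBE0-D3(BJ)/def2-SVP//B3LYP-D3(BJ)/def2-SVP the barrier, counted from the reactant at its lowest located minimum, rises by 4.5 kcal/mol; both barriers are in electronic energy in the gas phase. The fourth keeps the functional of the third and changes the basis set, and from B3LYP-D3(BJ)/def2-SVP to PBE0-D3(BJ)/def2-TZVP//B3LYP-D3(BJ)/def2-SVP the barrier, counted from the reactant at its lowest located minimum, rises by 4.9 kcal/mol; both barriers are in electronic energy in the gas phase.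

Now the barriers themselves, in the same order of levels behind the level of the geometry. On the geometries optimised at B3LYP-D3(BJ)/def2-SVP, the saddle point's and those of the minima on both sides, the barrier in electronic energy above the reactant at its lowest located minimum in the gas phase comes to 20.0 kcal/mol at B3LYP-D3(BJ)/def2-SVP, 18.4 kcal/mol at B3LYP/6-31G(d), 19.5 kcal/mol at B3LYP/def2-SVP, 24.5 kcal/mol at PBE0-D3(BJ)/def2-SVP and 24.9 kcal/mol at PBE0-D3(BJ)/def2-TZVP.

Now the reaction energies, in that same order, with the level of the geometry in front. For the step as drawn, the calculation gives a reaction energy of -9.5 kcal/mol between the reactant and the product, each at its lowest located minimum, in electronic energy at B3LYP-D3(BJ)/def2-SVP in the gas phase. The first of the other levels yields a reaction energy of -10.8 kcal/mol between the reactant and the product, each at its lowest located minimum, in electronic energy at B3LYP/6-31G(d)//B3LYP-D3(BJ)/def2-SVP in the gas phase. The second yields a reaction energy of -10.4 kcal/mol between the reactant and the product, each at its lowest located minimum, in electronic energy at B3LYP/def2-SVP//B3LYP-D3(BJ)/def2-SVP in the gas phase. The third brings a reaction energy of -4.4 kcal/mol between the reactant and the product, each at its lowest located minimum, in electronic energy at PBE0-D3(BJ)/def2-SVP//B3LYP-D3(BJ)/def2-SVP in the gas phase. The fourth, closing the series, gives a reaction energy of -3.4 kcal/mol between the reactant and the product, each at its lowest located minimum, in electronic energy at PBE0-D3(BJ)/def2-TZVP//B3LYP-D3(BJ)/def2-SVP in the gas phase.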